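The step as drawn: `C/[N:9]=[C:3](\C)[CH-:6][N+:1]#[C:5]c1ccccc1>>C[n:9]1[c:3](C)[cH:6][n:1][c:5]1-c1ccccc1`. The step drawn here, read from left to right, is a ring closure of a C-imidoyl nitrile ylide to an imidazole. C5 carries a phenyl group, and N9 carries a methyl group and a double bond to C3, which bears another methyl group. C6 stands between C3 and N1 and bears one hydrogen. The reactant is an open chain of five atoms, N9, C3, C6, N1 and C5, with a formal minus charge on C6 and a formal plus charge on N1. The product carries no formal charges. The one new bond is C5-N9, which joins the nitrogen bearing the methyl group to the carbon bearing the phenyl group. C3-N9 drops to a single bond. C6-C3 rises to a double bond. C5-N1 is drawn triple in the reactant and double in the product. The product's ring has five atoms, three carbons and two nitrogens. The barriers told here are electronic energies, all at B3LYP-D3(BJ)/def2-SVP; no structure was relaxed in a solvent model: each such model acts on the gas-phase geometries as they are; the zero of every barrier is the reactant at its lowest located minimum. The barrier of this step is 1.2 kcal/mol in the gas phase, 3.1 kcal/mol in a conductor-like polarizable continuum model of acetonitrile: the change of medium shifts the barrier by +1.9 kcal/mol. With 64 steps of this class counted, the barrier shifts by a median of +0.9 kcal/mol, in eight of ten steps by +0.4 kcal/mol to +1.3 kcal/mol; this step is one of the counted; it lies above that span. Should a further step of the class come up, its barrier in the gas phase plus 0.9 kcal/mol stands for the one in the conductor-like model of acetonitrile, in most cases within 0.5 kcal/mol, the span's greatest distance from the median; no error of a continuum model is in that margin, only the spread of the shift; more than half of the median shift is margin here (0.5 kcal/mol of 0.9 kcal/mol): the direction carries to a further step, the size much less so. Worked through for this step, 1.2 kcal/mol plus 0.9 kcal/mol equals 2.1 kcal/mol, while the conductor-like model of acetonitrile gives 3.1 kcal/mol, and that leaves 1.0 kcal/mol, outside the margin; the barrier in the gas phase, left as it is, lies 1.9 kcal/mol from the value computed in the conductor-like model of acetonitrile.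

How often such an estimate holds was counted on some computed cases of the class; for further cases it may hold less often.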